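`CC(C)(F)[C:6]#[CH:5].C[BH:4]C>>CC(C)(F)/[CH:6]=[CH:5]/[B:4](C)C`

`CC(C)(c1ccco1)[C:6]#[CH:5].C[BH:4]C>>CC(C)(c1ccco1)/[CH:6]=[CH:5]/[B:4](C)C`

The pair shown is made of two reactions of a single class: from left to right as drawn, a hydroboration of an alkyne by a free monomeric borane, boron and hydrogen adding to one side over four centres each time.

In both the fluoro member and the 2-furyl member, the left-hand side holds two separate molecules: dimethylborane with its B4-H4 bond, and a terminal alkyne in which C5 carries a hydrogen and C6 carries a saturated carbon with two methyl groups. The right-hand side holds a single molecule, in which the boron atom B4 with its two methyl groups stands on C5 and the former H4 stands on C6. That molecule has two new bonds, C5-B4 and C6-H4, and B4-H4 is gone. C5-C6 is a triple bond on the left-hand side and a double bond on the right-hand side. The one changed group stands on the saturated carbon beside the two methyl groups: a fluorine atom in the fluoro member, a furan ring in the 2-furyl member. That ring has five atoms, four carbons and one oxygen, and is bonded through the carbon next to the oxygen. One carbon separates the group from C6 on each side of both reactions, and two carbons separate it from C5.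

Reaction energies are ranked with their signs, the more negative being the lower, and not ranked at 1.0 kcal/mol or less apart; for both members the reaction energy is taken between the separate, relaxed molecules of the two sides, right-hand side less left-hand side; the level B3LYP-D3(BJ)/def2-SVP and electronic energy are common to the four reaction energies; structures are not part of the comparison: reactants and products are the gas-phase ones in both media.

In the gas phase, -57.5 kcal/mol is computed as the reaction energy of the fluoro member, -54.9 kcal/mol as that of the 2-furyl member, so that the fluoro member lies 2.6 kcal/mol lower.

The fluoro member has a reaction energy of -55.7 kcal/mol in a conductor-like polarizable continuum model of acetonitrile, the 2-furyl member one of -53.6 kcal/mol; the fluoro member's reaction energy is the lower of the two, by 2.1 kcal/mol.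

Run the 2-furyl member's reaction forwards and the fluoro member's backwards, on paper: the energy of that exchange is the 2-furyl member's reaction energy less the fluoro member's.

As the medium changes, the fluoro member's reaction energy shifts by +1.8 kcal/mol, the 2-furyl member's by +1.3 kcal/mol; the difference reads +2.6 kcal/mol in the gas phase and +2.1 kcal/mol in the conductor-like model of acetonitrile and so changes by 0.5 kcal/mol.

Within the class (75 counted pairs from 50 reactions), a pair's difference changes by a median of 0.2 kcal/mol, against 2.0 kcal/mol for a reaction energy alone, both as sizes; in eight pairs out of ten the change is 0.5 kcal/mol or less; a lower member can be named in the gas phase in 50 pairs: in the conductor-like model of acetonitrile the same member is lower in 48, the other in none, and the call is too close in 2; that count includes this pair.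

For a pair of the class that was not counted, the difference in the conductor-like model of acetonitrile can be put equal to the one in the gas phase, a rule that is off by 0.5 kcal/mol or less eight times out of ten; in 48 of the 50 ranked pairs the lower member stays the same; single reaction energies are shifted at least twice as much, 2.0 kcal/mol against 0.2 kcal/mol in the median; whether the continuum model is right in itself, these counts do not say.

This pair's own difference changes by 0.5 kcal/mol between the two settings, within the rule's 0.5 kcal/mol; in the gas phase as in the conductor-like model of acetonitrile, the lower reaction energy belongs to the fluoro member.

How often such an estimate holds was counted on some computed cases of the class; for further cases it may hold less often.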